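On the whiteboard: `C/[CH:9]=[NH+:5]\[CH2-:1].N[CH2:2]O>>C[CH2:9][NH:5][CH2:1][CH:2](N)O`, the first reaction, and `C[C:3](O)=[O:8].C[C:4](N)=[CH2:6]>>C[C@@:3]1(O)[O:8][C@:4](C)(N)[CH2:6]1`, the second reaction. When an azomethine ylide takes up aminomethanol and moves a hydrogen across, and when acetic acid closes a four-membered ring onto an enamine, how do the two barriers stand against each other, first in electronic energy and then in free energy?

Start with the left side of the first reaction. The ylide is a chain of carbon, nitrogen and carbon with a methyl group on one end. C9 carries that methyl group and one hydrogen, and a double bond joins it to N5. N5 carries one hydrogen and a formal plus charge. C1 is the methylene end, joined to N5 by a single bond and carrying a formal minus charge. The two charges cancel, which leaves the molecule neutral overall. Its partner, aminomethanol, is a single carbon, C2, carrying an amino group, a hydroxyl group and two hydrogens, one of them named H2.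

Now read across the arrow. C2-C1 forms, and that new carbon-carbon bond ties the two molecules into one chain. C2-H2 breaks and C9-H2 forms: H2 leaves the aminomethanol carbon and lands on the other end of the ylide. C9-N5 drops to a single bond. Two bonds form, one breaks, and one double bond becomes a single bond. On the right stands a neutral secondary amine, with no formal charge left on any atom. N5 keeps its hydrogen. On one side of N5 sits an ethyl group, built from C9 and its methyl group. On the other side sits C1, now a plain methylene joined to C2. C2 ends with one hydrogen, its amino group and its hydroxyl group. No ring appears anywhere in the product.

Turn to the second reaction. Acetic acid has C3 as its carbonyl carbon, carrying a methyl group and a hydroxyl group, and O8 as its carbonyl oxygen. The enamine is a three-carbon alkene with an amino group on the middle carbon. That middle carbon is C4, which also carries a methyl group, and a double bond joins it to C6, the methylene end. Neither molecule has a formal charge.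

Across the arrow, C3-C6 forms and O8-C4 forms. C4-C6 drops to a single bond, and C3-O8 drops to a single bond. Every atom stays joined to the neighbours it had, and the two new bonds tie the two molecules into a ring. Walk round the product: C3, O8, C4, C6, then back to C3. That is a four-membered ring of three carbons and one oxygen. C3 keeps its methyl and hydroxyl groups, C4 keeps its methyl and amino groups, and C6 is a ring methylene. The drawing fixes the stereochemistry at C3 and at C4. What was not there at the start is the ring itself, and what has gone is the carbonyl group and the alkene.

Now lay the two drawings next to each other. Each makes one new carbon-carbon bond, and each takes a double bond down to a single bond, one such bond in the first reaction and two in the second reaction. The other new bond goes to a hydrogen in the first reaction and to an oxygen in the second reaction. The first reaction ends as an open chain and the second reaction ends as a ring. Seven heavy atoms take part in the first reaction and eight in the second reaction. Charges appear on the left of the first reaction and nowhere in the second reaction. Count the bonds to hydrogen off the drawings. The ylide has seven and aminomethanol five, and the product has twelve. Acetic acid has four and the enamine seven, and the ring product has eleven. One such bond in the first reaction changes its carbon; all eleven in the second reaction come through untouched.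

Read as a pair, one or more of the bonds that form or break in the first reaction end at a hydrogen atom, in the second reaction none does; both start from two molecules and end as one; the two are paired because their electronic barriers lie within 5.0 kcal/mol, their heavy atoms within three, they share no molecule and are not of one class.

The level is ωB97M-V/def2-TZVP on geometries from B3LYP-D3(BJ)/def2-SVP in the gas phase throughout; each barrier is counted from the separated molecules. Zero-point and thermal terms come from a frequency calculation at B3LYP-D3(BJ)/def2-SVP, at 298.15 K. For the first reaction, in kcal/mol: 37.0 in electronic energy, 36.3 with zero-point energy, 35.6 as an enthalpy, 48.1 as a free energy (harmonic, 1 atm), 46.5 as a free energy (low modes after Grimme, 1 M). The barrier of the second reaction, kind by kind, in kcal/mol: 36.0 (electronic energy), 36.9 (with zero-point energy), 36.2 (enthalpy), 49.9 (free energy, harmonic, 1 atm), 48.1 (free energy, low modes after Grimme, 1 M).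

Both schemes have a plus sign on the left and none on the right. At 298.15 K a move of the standard state from 1 atm to 1 M takes 1.9 kcal/mol (RT ln 24.46) off both free-energy barriers: two molecules become one saddle point in each reaction. What is left of the last step once the standard state is set aside, +0.3 in the first reaction and +0.1 kcal/mol in the second, is the low modes' treatment after Grimme.

In electronic energy the two barriers lie within 1.0 kcal/mol of each other; in free energy (low modes after Grimme, 1 M) the second reaction's is the higher by 1.6 kcal/mol. Zero-point energy gives -1.6, the step to enthalpy 0.0, the step to free energy -1.2 and the last step +0.2 kcal/mol to the first reaction's barrier less the second's: in sum -2.6 kcal/mol, from +1.0 kcal/mol in electronic energy to -1.6 kcal/mol in free energy (low modes after Grimme, 1 M); a plus raises the first reaction's barrier against the second's. Of the four steps zero-point energy moves the gap most; in 57 of every 100 pairs of this kind (a hydrogen at the changing bonds in one reaction alone; both from two molecules to one) drawn as this one is, computed alike, in which one step leads at all, the same step leads. With zero-point energy the first reaction's barrier changes by -0.7 and the second reaction's by +0.9 kcal/mol: the lower step, by 1.6 kcal/mol, is the first reaction's.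

Back in the drawing of the ylide and aminomethanol, C2-H2 sits on the aminomethanol side, at the one carbon that carries the amino and hydroxyl groups. In the calculation, above 2,500 cm-1 the first reaction has twelve modes in the two separate molecules and eleven at the saddle point, the second eleven and eleven; in both the first count equals the number of bonds to hydrogen atoms; in the first reaction one bond to hydrogen breaks, C2-H2, and one such mode is missing at the saddle point; in the second reaction none breaks and none is missing. With the bonds to hydrogen counted off both drawings and everything else set beside them, the modes above 2,500 cm-1 move the first reaction's barrier by -4.5 and the second's by -0.1 kcal/mol: the first reaction's part is the lower by 4.4 kcal/mol; all other modes together move the first's by +3.8 and the second's by +1.0 kcal/mol. Our pair has a hydrogen among the changing bonds on the ylide side alone, and the zero-point step is the lower where a hydrogen is among the atoms whose bonds form or break, as in 67 of 100 pairs of this kind; here every pair of the kind is counted, whichever step leads, and only the two zero-point steps are compared. In the first reaction one stretch of a bond to hydrogen, a mode above 2,500 cm-1, is there in the two separate molecules and not at the saddle point: that of the bond that breaks; its zero-point energy comes off the barrier; all other modes together take back 2.8 kcal/mol of the 4.4 kcal/mol that the modes above 2,500 cm-1 put between the two zero-point steps.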